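The diene `[CH2:5]=[CH:3]/[CH:6]=[CH:9]\Cl` carries a chlorine on C9, one terminus of its four-carbon chain; the other terminus, C5, is a plain methylene end. In between stand C6 and C3. The second molecule, `CO[C:2]1=[CH:8]CCC1=O`, is a five-membered ring in which C2 holds a methoxy group and is joined directly to the carbonyl carbon, while its partner in the double bond, C8, holds a hydrogen and is joined to a ring methylene.

Which bonds must change to reach `CO[C@@:2]12[CH2:5][CH:3]=[CH:6][C@H:9](Cl)[C@@H:8]1CCC2=O`? C5-C2 forms and C9-C8 forms. C5-C3, C6-C9 and C2-C8 each drop to a single bond, and C3-C6 rises to a double bond. A six-membered carbocycle is thereby fused to the five-membered one, with the methoxy group at one ring junction and the chlorine on the carbon next to the other junction.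

What does the saddle point look like? In the optimised structure the reacting atoms form a ring of six atoms, and the approach is exo. The geometry was found at B3LYP-D3(BJ)/def2-SVP in the gas phase.

How high is the climb there, and how much energy does the ring closure set free? A convention comes before the answer: what follows is electronic energy at B3LYP-D3(BJ)/def2-SVP in the gas phase wherever nothing else is named, with each barrier counted from the separated molecules. The calculation finds a barrier of 19.0 kcal/mol in electronic energy above the separated molecules at B3LYP-D3(BJ)/def2-SVP in the gas phase. For the whole step it yields a reaction energy in electronic energy between the separate, relaxed molecules of the two sides at B3LYP-D3(BJ)/def2-SVP in the gas phase that comes to -37.4 kcal/mol.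

What does the other basis set with the same functional say? The single points give a barrier of 20.3 kcal/mol in electronic energy above the separated molecules at B3LYP-D3(BJ)/6-31G(d)//B3LYP-D3(BJ)/def2-SVP in the gas phase. Set against the geometry's own level, in electronic energy in the gas phase, the change from B3LYP-D3(BJ)/def2-SVP to B3LYP-D3(BJ)/6-31G(d)//B3LYP-D3(BJ)/def2-SVP raises the barrier, counted from the separated molecules, by 1.3 kcal/mol. The step as a whole has a reaction energy in electronic energy between the separate, relaxed molecules of the two sides at B3LYP-D3(BJ)/6-31G(d)//B3LYP-D3(BJ)/def2-SVP in the gas phase that comes to -36.7 kcal/mol.

And the remaining level, with another functional and another basis set? Here the computed result is a barrier of 28.5 kcal/mol in electronic energy above the separated molecules at M06-2X/def2-TZVP//B3LYP-D3(BJ)/def2-SVP in the gas phase. The product side comes with a reaction energy in electronic energy between the separate, relaxed molecules of the two sides at M06-2X/def2-TZVP//B3LYP-D3(BJ)/def2-SVP in the gas phase that comes to -35.2 kcal/mol. As for the difference in the barrier, in electronic energy in the gas phase, the change from B3LYP-D3(BJ)/def2-SVP to M06-2X/def2-TZVP//B3LYP-D3(BJ)/def2-SVP raises the barrier, counted from the separated molecules, by 9.5 kcal/mol.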